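`O=[C:3]=[CH:6]F.C[CH:2]=[O:8]>>C[C@@H:2]1[C@@H:6](F)[C:3](=O)[O:8]1`

`O=[C:3]=[CH:6]F.COC[CH:2]=[O:8]>>COC[C@@H:2]1[C@@H:6](F)[C:3](=O)[O:8]1`

The pair shown is made of two reactions of a single class: from left to right as drawn, a [2+2] cycloaddition of a ketene with a carbonyl compound to a beta-lactone each time.

Both reactions start from the same ketene: C3 is its central carbon, and C6 next to it carries one fluorine and one hydrogen. The partner on the left-hand side is an aldehyde, with C2 as the carbonyl carbon and O8 as the carbonyl oxygen. The right-hand side of each reaction is a single molecule, a beta-lactone with a four-membered ring. Two bonds are new there: C6-C2 and C3-O8. C6-C3 drops to a single bond, and C2-O8 drops to a single bond. One group separates the two reactions: the methyl member has a methyl group on the aldehyde, the methoxymethyl member a methoxymethyl group, joined through its methylene carbon. On the left-hand side that group sits on C2, an atom whose bonds change. On the right-hand side it sits on the same atom, now a ring carbon bonded to C6 and O8.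

Which member has the lower, that is the more negative, reaction energy is said only for differences above 1.0 kcal/mol; a reaction energy is, for both members, the difference between the separate, relaxed molecules of the two sides, left-hand side subtracted from right-hand side; at neither level is a structure relaxed again: reactants and products stand as optimised at B3LYP-D3(BJ)/def2-SVP; the four reaction energies are electronic energies, computed for the gas phase.

Taken at M06-2X/def2-TZVP, the reaction energy is -44.1 kcal/mol in the methyl member's case and -46.5 kcal/mol in the methoxymethyl member's, so that the methoxymethyl member lies 2.4 kcal/mol lower.

For the reaction energy at ωB97M-V/def2-TZVP the calculation returns -45.0 kcal/mol for the methyl member and -47.7 kcal/mol for the methoxymethyl member; the two differ by 2.7 kcal/mol, with the methoxymethyl member the lower.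

Run the methoxymethyl member's reaction forwards and the methyl member's backwards, on paper: the energy of that exchange is the methoxymethyl member's reaction energy less the methyl member's.

From M06-2X/def2-TZVP to ωB97M-V/def2-TZVP, -0.9 kcal/mol is the shift of the methyl member's reaction energy and -1.2 kcal/mol that of the methoxymethyl member's: the difference goes from -2.4 kcal/mol to -2.7 kcal/mol, a change of 0.3 kcal/mol.

In this class, where 461 pairs of 357 reactions are counted, this change of level shifts a reaction energy by 1.6 kcal/mol and the difference within a pair by 0.3 kcal/mol, median sizes; in eight pairs out of ten the difference changes by at most 0.5 kcal/mol; ranking is possible at M06-2X/def2-TZVP for 388 pairs: at ωB97M-V/def2-TZVP the ranking comes out the same in 384, opposite in none, too close to call in 4; that count includes this pair.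

If the pair is a new one of this class, the difference at M06-2X/def2-TZVP is kept as the estimate at ωB97M-V/def2-TZVP, with 0.5 kcal/mol either way covering eight cases out of ten; of the 388 ranked pairs the ranking survives in 384; the 0.3 kcal/mol of a difference compares with 1.6 kcal/mol for a reaction energy on its own: at least double; what is measured is the change of level, not the error of either level.

This pair: a change of 0.3 kcal/mol in the difference, within the 0.5 kcal/mol that covers eight pairs in ten; at M06-2X/def2-TZVP as at ωB97M-V/def2-TZVP, the lower reaction energy belongs to the methoxymethyl member.

How often such an estimate holds was counted on some computed cases of the class; for further cases it may hold less often.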